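Which atoms change partners when this nitrile imine becomes an azine? Let us start from the drawing, `C[C:3]#[N+:7][N-:5]/[CH:1]=[C:2](/C1CCC1)[CH3:6]>>C/[CH:3]=[N:7]/[N:5]=[CH:1]\[C:2](C1CCC1)=[CH2:6]`, and from the groups on and beside the reacting atoms. C3 carries a methyl group. C6 is itself a methyl group on C2, and H6 is one of its three hydrogens. C2 also carries a cyclobutyl group, and C1 carries one hydrogen.

The step drawn here, read from left to right, is a [1,6] shift of hydrogen from a methyl group, cis to the dipole on the far carbon of the vinyl group, to the nitrile carbon of an N-vinyl nitrile imine, giving an azine. This shift is one of two rival steps of this nitrile imine, and this calculation does not show it to beat the other, ring closure to a 4H-pyrazole.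

On the left stands the nitrile imine `C[C:3]#[N+:7][N-:5]/[CH:1]=[C:2](\[CH3:6])C1CCC1`. C3 is triply bonded to N7, which bears the positive charge, and N7 is joined to N5, which bears the negative charge. N5 is singly bonded to C1, and C1 is doubly bonded to C2. On the right stands the azine `[CH2:6]=[C:2](/[CH:1]=[N:5]\[N:7]=[CH:3]\C)C1CCC1`, which has no formal charges. H6 passes from C6 to C3: the H6-C3 bond is new, and the H6-C6 bond is gone. C3 now carries the former H6 and its methyl group, and N7-C3 is a double bond on this side. C1-N5 rises to a double bond. C2-C1 drops to a single bond. C6-C2 rises to a double bond, and C6 is now a methylene end.

Electronic energies in the gas phase are used throughout; by reaction energy is meant the difference between the reactant and the product, each at its lowest located minimum; the two levels differ in how the energy is computed, not in the structures: the geometries are those of B3LYP-D3(BJ)/def2-SVP. From M06-2X/def2-TZVP to ωB97M-V/def2-TZVP this step's reaction energy goes from -21.1 kcal/mol to -24.6 kcal/mol; that is a shift of -3.5 kcal/mol. Among the 99 steps counted for this class, shifts run from -5.1 kcal/mol to -2.9 kcal/mol in eight cases of ten, with a median of -3.7 kcal/mol; not among those counted, this step lies inside that span. Given a further step of the class, take 3.7 kcal/mol off the value at M06-2X/def2-TZVP, and the result estimates that step's reaction energy at ωB97M-V/def2-TZVP, give or take 1.4 kcal/mol, as far as that span reaches from the median; it is the shift's spread that the margin measures: how near either level comes to the true value is another matter. On this step: -21.1 kcal/mol less 3.7 kcal/mol gives -24.8 kcal/mol, against -24.6 kcal/mol at ωB97M-V/def2-TZVP, 0.2 kcal/mol away, inside the margin; the rule aside, 3.5 kcal/mol separates the value at M06-2X/def2-TZVP from the value at ωB97M-V/def2-TZVP.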